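`CO/[CH:4]=[CH:8]/[CH:3]=[CH:7]/C.C[C:6]#[C:2]C#N>>CO[C@H:4]1[CH:8]=[CH:3][C@@H:7](C)[C:6](C)=[C:2]1C#N`

`C/[CH:7]=[CH:3]/[CH:8]=[CH:4]/CO.C[C:6]#[C:2]C#N>>C[C@H:7]1[CH:3]=[CH:8][C@@H:4](CO)[C:2](C#N)=[C:6]1C`

One class holds both reactions shown: taken from left to right as drawn, either one is a Diels-Alder reaction with an alkyne as the dienophile.

The methoxy member and the hydroxymethyl member share one alkyne on the left-hand side: a triple bond C6-C2, with a methyl group on C6 and a cyano group on C2. Each member pairs it with a diene, a chain of four carbons in which C8-C4 and C7-C3 are double bonds and C3-C8 is a single bond, with a methyl group on C7 at one end. On the right-hand side of each reaction stands one molecule, built on a six-membered carbon ring. It has two bonds that the left-hand side lacks: C7-C6 forms and C4-C2 forms. No bond breaks outright. C8-C4 drops to a single bond, C7-C3 drops to a single bond, and C3-C8 rises to a double bond. C6-C2, a triple bond on the left, stands as a double bond in the ring. The one changed group sits on C4, the other end of the diene. In the methoxy member, an oxygen is bonded straight to C4 and carries a methyl group; in the hydroxymethyl member, a methylene carbon is bonded to C4 and carries the hydroxyl oxygen. On the right-hand side the group stands on C4 again, now a ring carbon bonded to C2: on either side, it sits directly on an atom whose bonds change.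

The reaction energies compared are electronic ones, from the single level B3LYP-D3(BJ)/def2-SVP; which member has the lower, that is the more negative, reaction energy is said only for differences above 1.0 kcal/mol; in the solvent model no structure is relaxed again: reactants and products stand as optimised in the gas phase; right-hand side less left-hand side, taken between the separate, relaxed molecules of the two sides: that is either member's reaction energy.

The methoxy member has a reaction energy of -53.7 kcal/mol in the gas phase, the hydroxymethyl member one of -59.3 kcal/mol: a difference of 5.6 kcal/mol, and the hydroxymethyl member lies lower.

In a conductor-like polarizable continuum model of toluene the methoxy member shows a reaction energy of -53.4 kcal/mol, the hydroxymethyl member one of -58.1 kcal/mol; the difference comes to 4.7 kcal/mol, and the lower value belongs to the hydroxymethyl member.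

Subtracting the methoxy member's reaction energy from the hydroxymethyl member's gives the energy of a formal exchange: the hydroxymethyl member's reaction forwards, the methoxy member's backwards.

The methoxy member's reaction energy shifts by +0.3 kcal/mol between the gas phase and the conductor-like model of toluene; the hydroxymethyl member's shifts by +1.2 kcal/mol; the difference reads -5.6 kcal/mol in the gas phase and -4.7 kcal/mol in the conductor-like model of toluene and so changes by 0.9 kcal/mol.

For 112 counted pairs from 157 reactions of the class, this change of medium shifts a reaction energy by 0.5 kcal/mol and the difference within a pair by 0.2 kcal/mol, median sizes; in eight pairs out of ten the difference changes by at most 0.4 kcal/mol; of 92 pairs with a lower member in the gas phase, that member is still the lower in the conductor-like model of toluene in 87, the other one in none, and the call is too close in 5; the pairs counted for the class include this pair.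

For a pair of the class that was not counted, the difference in the conductor-like model of toluene can be put equal to the one in the gas phase, a rule that is off by 0.4 kcal/mol or less eight times out of ten; the ranking is kept in 87 of 92 ranked pairs; one reaction energy alone shifts by 0.5 kcal/mol in the median, at least double the 0.2 kcal/mol of a difference; the counts compare one setting with the other and give no verdict on the continuum model.

This pair's own difference changes by 0.9 kcal/mol between the two settings, outside the rule's 0.4 kcal/mol; in the gas phase as in the conductor-like model of toluene, the lower reaction energy belongs to the hydroxymethyl member.

How often such an estimate holds was counted on some computed cases of the class; for further cases it may hold less often.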